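We give the forecaster the drawn structures, the list of changing bonds, the level and the medium, and we give it no number from the calculation. So let us put on the board what it had: `c1c(-c2ccc(NC(=O)c3c(C)c(c4ccccc4n3)[C@@]([NH+:1]3CCCC3)(OCC(F)(F)F)[O-:5])cc2)cccc1.c1cc[c:10](=[O:8])[nH:4]c1>>FC(F)(F)CO[C@@](c1c(c(C(Nc2ccc(cc2)-c2ccccc2)=O)nc2ccccc21)C)([N:1]1CCCC1)[OH:5].c1ccc[n:4][c:10]1[OH:8]`

Let us read the left side slowly. The central carbon of the larger molecule bears four groups: a quinoline ring with a methyl group and an amide, a trifluoroethoxy group, an oxygen drawn with a minus sign, and the nitrogen of a saturated ring of five atoms. That oxygen is O5. That nitrogen is N1, drawn with a plus sign, and it bears H1. The pyridone carries H4 on N4 and O8 on C10. On the right, O5 bears the former H4, O8 bears the former H1, and N1 and N4 have lost their hydrogens. Two bonds form, O5-H4 and H1-O8, and two break, N1-H1 and N4-H4. As drawn, the step is a proton relay by way of 2-pyridone that turns a zwitterionic tetrahedral adduct into the neutral form.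

Now the reasoning from the board alone. The forecaster reasoned that the charge separation would be very costly in the gas phase. It judged that the trifluoroethoxy group and the quinoline ring would weaken the basicity of O5 somewhat, but it expected O5 to remain a strong base. It thought the ammonium would be a strong acid. The forecaster reasoned that neutralising the charges would release a great deal of energy, and it expected that release to keep the barrier down. The forecaster pictured H4 running ahead toward O5, and it reasoned that O8 would then pull H1 off N1. The saddle point should be dominated by the transfer of H1. The forecaster concluded that N1-H1 would be moderately stretched beyond a normal bond, and that H1-O8 would be clearly longer than that.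

Now we turn to the calculation. The source of the energies and geometries is OrbMol v2 (a neural network potential). For everything that comes next, gas-phase electronic energy is meant, counted from the starting minimum; at the reactant end the molecules form a single complex.

How high is the climb? For this step we get a 4.4 kcal/mol barrier. The blind guess of 3.0 kcal/mol for the barrier lay 1.4 kcal/mol too low. For the balance of the step, the computation returns a reaction energy of -5.3 kcal/mol from the first minimum to the last, the products staying together as one complex. Just one starting conformer and arrangement of the partners was followed.

Let us look at the saddle point itself, one hydrogen at a time. A word on our yardstick: the Wiberg bond orders are those of GFN2-xTB.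

Take H4. On the N4 side we read N4-H4 measuring 1.05 Å at the reactant end and N4-H4 measuring 1.36 Å at the saddle point. On the O5 side the optimised structures have an O5-H4 separation of 1.15 Å at the saddle point and O5-H4 measuring 1.00 Å in the path's last minimum. Those two bonds carry an N4-H4 bond order of 0.35 at the saddle point and an O5-H4 bond order of 0.52. In the pyridone we note an O8-C10 bond order of 1.38.

Now H1, at the nitrogen. The saddle point gives an N1-H1 bond order of 0.64. In length, we have an N1-H1 separation of 1.05 Å at the start of the path and N1-H1 measuring 1.12 Å at the saddle point. The forecast of 1.18 Å for N1-H1 came out 0.06 Å too long.

Last on the board is the oxygen that receives H1. The saddle point gives an H1-O8 bond order of 0.24. In length, we have H1-O8 at 1.00 Å in the path's last minimum and H1-O8 measuring 1.43 Å at the saddle. The forecast of 1.38 Å for H1-O8 was 0.05 Å too short. The potential approximates ωB97M-V in def2-TZVPD. A shift fitted to DFT on similar steps lowered the energy of the saddle point by three tenths of a kcal/mol. Zero-point energy is left out of the electronic energies, while a hydrogen moves in this step.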